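Which groups sit on or next to the reacting atoms? You can read them straight off the reaction as drawn: `C/[N:8]=[C:6](\C(F)(F)F)[O:5][c:9]1ccc([N+](=O)[O-])cc1>>C[N:8]([C:6](C(F)(F)F)=[O:5])[c:9]1ccc([N+](=O)[O-])cc1`.

The step drawn here, read from left to right, is a Chapman rearrangement.

Start on the left. What does the reactant hold? Its central carbon, C6, carries a trifluoromethyl group and two further neighbours: O5 through a single bond and N8 through a double bond. N8 bears a methyl group, and that methyl carbon is its one other neighbour. O5 links C6 to C9, a carbon of a six-membered benzene ring. What else sits on that ring? A nitro group, on the ring carbon opposite C9, while the four ring carbons between them each carry a hydrogen. The reactant is therefore an aryl imidate, with the ring held on oxygen.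

Now count the atoms on each side of the arrow. You find the same set, so the two structures are isomers. Which bonds change? Four of them, all among the atoms C9, O5, C6 and N8. C9-O5 breaks. C9-N8 forms as a new bond. O5-C6 rises to a double bond. C6-N8 drops to a single bond. And the substituents? The trifluoromethyl group stays on C6, the methyl group stays on N8, and the nitro group stays on its ring carbon.

What is new in the product? It is an amide: N8 now bears three carbons, namely the methyl carbon, C6 and C9, and O5 is bonded to C6 alone.

B3LYP-D3(BJ)/def2-SVP, gas phase, for energies, geometries and harmonic frequencies alike; in this class one molecule passes through the saddle point, and both barriers count from the reactant at its lowest located minimum. Zero-point energy is what a molecule's vibrations keep at absolute zero; a barrier takes in its change from starting point to saddle point. In electronic energy 40.5 kcal/mol, with zero-point energy 39.0 kcal/mol: this reaction's correction comes to -1.5 kcal/mol. 127 reactions counted for the class: a median correction of -1.7 kcal/mol, four in five between -1.9 kcal/mol and -1.4 kcal/mol. What to try on a further reaction of the class: take off 1.7 kcal/mol, allow a margin of 0.3 kcal/mol; at least four cases in five stayed inside that. Here: 40.5 kcal/mol less 1.7 kcal/mol leaves 38.8 kcal/mol, against 39.0 kcal/mol computed: 0.2 kcal/mol apart, inside the margin.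

How often such an estimate holds was counted on some computed cases of the class; for further cases it may hold less often.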